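Look at the reactant `C[CH:2]([NH:9][NH2:3])[CH:5](C)C` before anything else. C2 carries a methyl group, a hydrogen, the nitrogen N9 and the carbon C5. C5 carries two methyl groups and a hydrogen, so it is the middle carbon of an isopropyl group. N9 is bonded to the terminal nitrogen N3, and H3 is one of the hydrogens on N3.

What has to change? The products are `[H]/[N:3]=[NH+:9]\[CH-:2]C` and propane, `C[CH2:5]C`. C2-C5 breaks. N3-H3 breaks. C5-H3 forms. In the drawing of the product, N9 has a positive formal charge, C2 a negative one, and N9-N3 rises to a double bond. Which atoms take part? H3, N3, N9, C2 and C5, a ring of five atoms.

What would you say with only these drawings in hand? The forecaster reasoned that a ring of five atoms is a compressed arrangement for handing over a hydrogen. It thought the charge-separated product should be much less stable than the neutral hydrazine. The forecaster concluded that the step should be strongly uphill with a late transition state, and that the barrier should be high for both reasons. The forecaster pictured the isopropyl carbon as a good acceptor of hydrogen once its bond to C2 has loosened. It expected N3-H3 to be stretched well beyond a normal length and C5-H3 to be still somewhat long. The forecaster judged that N3-H3 should be slightly further along in bond order than C5-H3.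

Now to the saddle point. How long are the three bonds there? The calculation gives 1.47 Å for C5-H3 and 2.53 Å for C2-C5 and 1.25 Å for N3-H3 at the transition state. On the new bond to carbon: the forecast of 1.42 Å for C5-H3 was 0.05 Å too short, which counts as a hit. On the bond to nitrogen: the forecast of 1.32 Å for N3-H3 was 0.07 Å too long, which counts as a hit.

Lengths of different kinds of bond are awkward to set side by side, so you turn to bond orders. A word on what these mean: bond orders are Wiberg bond orders in the IAO basis and charges are IAO charges, at B3LYP-D3(BJ)/def2-SVP on the data set's geometries. For the carbon-carbon bond the calculation gives a bond order of 0.33 for C2-C5 at the transition state, and C2-C5 has made 65% of its change in bond order. How do the two bonds to H3 stand? Here C5-H3 has made 42% of its change in bond order, and N3-H3 has made 42% of its change in bond order. On these two bonds: the blind forecast that N3-H3 would be further along than C5-H3 at the transition state stays open: the calculation does not settle it. Against the new bond, at the transition state, C2-C5 is further along than C5-H3. Where does the saddle point stand between the two sides? By the calculation, the three forming and breaking bonds have made 50% of their change in bond order on average at the transition state, and the transition state is central.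

What about the two bonds that the drawing leaves in place? The calculation finds a bond order of 1.38 for C2-N9 at the transition state and a bond order of 1.10 for N9-N3. And does C5 take on negative charge? It shows a charge of -0.27 e on C5, next to a charge of 0.17 e on H3.

Only now the energies, and a convention for them: unless something else is named, an energy here is an electronic energy at B3LYP-D3/TZVP in the gas phase, and a barrier is counted from the reactant as the data set optimised it on its own. The RGD1 data set gives the energies, at B3LYP-D3/TZVP; ours, on the set's geometries, are the bond orders and charges, at B3LYP-D3(BJ)/def2-SVP; the set assigned the saddle point to this reaction with a trained classifier, and it reports no path followed from it at a DFT level. How high is the barrier? The calculation gives a barrier in electronic energy at B3LYP-D3/TZVP in the gas phase (above the reactant as the data set optimised it on its own) that comes to 69.4 kcal/mol. On that height: the blind forecast of 60.0 kcal/mol for the barrier in electronic energy at B3LYP-D3/TZVP in the gas phase (above the reactant as the data set optimised it on its own) was 9.4 kcal/mol too low. How do the two sides compare? The calculation gives a reaction energy in electronic energy at B3LYP-D3/TZVP in the gas phase (between the molecules of the two sides, each as the data set optimised it on its own) that comes to 27.8 kcal/mol. For the way back, from propane and its partner, it gives a reverse barrier in electronic energy at B3LYP-D3/TZVP in the gas phase (above the separate products, each as the data set optimised it on its own) that comes to 41.6 kcal/mol.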